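How high is the barrier when the ring in this molecule changes shape? Start with the drawing: `c1(cc(Cn2c(ccc(Nc3c4ccccc4ccc3)n2)=O)ccc1)N[C:8]([N:2]1[CH2:5][CH2:6][CH:9]([CH2:3][CH2:1]1)[C:4](N(CC)CC)=O)=[O:7]`. The moving part is the ring C6-C5-N2-C1-C3-C9, with C9 bonded back to C6. N2 carries the urea carbonyl C8, C9 carries the diethylamide carbon C4, and the long arm of aromatic rings runs out from the urea. The motion is a piperidine ring moving out of its chair. The chair is the one in which C4 on C9 is equatorial. Geometries and energies were taken from OrbMol v2, which is a neural network potential.

The forecaster began at N2, judged it nearly planar with its lone pair delocalised towards C8, and reasoned that this spared the ring some of the torsional strain a cyclohexane must pass through. Against that, the partial double bond to C8 was thought to strain the hydrogens on C1 and C5, though this strain changed only modestly along the path. The barrier was therefore placed slightly below the familiar carbocyclic value, with a half-chair-like transition region flattened on the side opposite N2. The diethylamide started equatorial and a twist-boat could keep C4 pseudo-equatorial, so it was expected to add little, apart from a small cost if eclipsing developed around C9 as C4 passed its neighbours on C3 and C6. The long aromatic arm was treated as a spectator, and any gas-phase contact between the amide carbonyl and the urea hydrogen or the arm was given only minor weight for its poor geometry. The twist-boat was accordingly placed above the chair by slightly less than in cyclohexane, thanks to the flattened nitrogen.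

The ring sets out as a chair and finishes as a boat-like form. Values are gas-phase electronic energy, counted from the first minimum. The chair faces a climb of 6.7 kcal/mol to the saddle point. The path started from a single starting conformer. The forecast of 9.5 kcal/mol for the barrier came out 2.8 kcal/mol too high. The step ends 5.5 kcal/mol above its start, and the boat-like form sits behind a return barrier of 1.2 kcal/mol. The guess of 4.5 kcal/mol for end minus start turned out 1.0 kcal/mol too low. The potential imitates ωB97M-V in def2-TZVPD. Now follow N2 along the path. The angle sum at N2 goes from about 345° in the chair to 354° in the transition structure and to about 355° in the boat-like form. The twist about N2-C8 (zero when flat) measures about 30° at the transition state. This is the first leg of a ring inversion; the way on to the other chair was not computed.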